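`C=C/[CH:8]=[N+:9](/C)[O-:6].N#CC[C:7]#[CH:5]`

Ring to watch: five atoms, C8, N9, O6, C7 and C5, in `C=C/[CH:8]=[N+:9](/C)[O-:6].N#CC[C:7]#[CH:5]>>C=C[C@H:8]1[N:9](C)[O:6][C:7](CC#N)=[CH:5]1`. The first molecule is a nitrone. C8 carries one hydrogen and a vinyl group and is double-bonded to N9; N9 carries a methyl group and the formal positive charge; O6, bonded to N9, carries the formal negative charge. The second molecule is a terminal alkyne, with its triple bond between C5 and C7. C5 is the end carbon and carries one hydrogen, and C7 carries a cyanomethyl group. Two new bonds join the molecules in this step: C8-C5 forms at the carbon end of the nitrone, and O6-C7 forms at its oxygen end. In the same step, C8-N9 drops to a single bond and C5-C7 drops to a double bond. What is new in the product is a neutral five-membered ring: N9 and O6 are now uncharged, and C8 is a stereocentre. For this reaction's class there is a card (the numbers of one class's reactions, counted together), made from 55 reactions that we computed ourselves; as drawn, each is a 1,3-dipolar cycloaddition of a nitrone to an alkyne; without exception they pair a nitrone with a terminal alkyne; for each the path counted is the one that bonds the substituted carbon of the alkyne to the oxygen end of the dipole. Measured from the separated molecules, every barrier here is an electronic energy at ωB97M-V/def2-TZVP//B3LYP-D3(BJ)/def2-SVP in the gas phase. The card's barriers have a median of 10.6 kcal/mol; eight of ten lie between 8.0 kcal/mol and 12.7 kcal/mol. For a member left out, the estimate by the others' median lies 1.5 kcal/mol from its calculated barrier on the mean; it comes within two kcal/mol for 67% of the members. For this reaction, left out of the count, the card says 10.5 kcal/mol. This reaction's calculated barrier is 11.3 kcal/mol. That lies inside the span of the card's middle eight tenths. The estimate came out 0.8 kcal/mol too low, a miss smaller than the card's mean error of 1.5 kcal/mol. At the saddle point, eight of ten of the card's reactions show C8-C5 at 2.13 Å to 2.20 Å; estimate 2.16 Å, calculation 2.21 Å; eight of ten of the card's reactions show O6-C7 at 2.07 Å to 2.24 Å; estimate 2.16 Å, calculation 2.02 Å.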